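The bond to be made in `N/[N:8]=[C:3](\O)[N:6]=[CH2:2]>>N[N:8]1[CH2:2][N:6]=[C:3]1O` is C2-N8, none has to be broken outright, and three bonds change their order. A class means here the same pattern of bonds that form, break or change their order, between the same elements; its members are steps of two public data sets, computed anew.

What is the reactant? It is an open chain with no ring in it. Its methylene end, C2, carries two hydrogens and is double-bonded to N6. N6 carries no hydrogen and is single-bonded to C3. C3 carries a hydroxyl group and is double-bonded to N8, and N8 carries an amino group. Two carbon-nitrogen double bonds stand on either side of N6.

Which bonds change, and how? C2 and N8 are three bonds apart along the chain, and C2-N8 forms as a new bond between them. C2-N6 drops to a single bond. C3-N6 rises to a double bond. C3-N8 drops to a single bond.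

Does anything else change its place? As drawn, the hydroxyl group stays on C3, the amino group stays on N8, and both hydrogens stay on C2. No hydrogen passes from one atom to another.

What shape do the reacting atoms take on the way? At the saddle point C2, N6, C3 and N8 form a ring of four atoms.

What is new in the product? It is a four-membered ring. N8 now bears three single bonds, to its amino group, to C2 and to C3. C2 stands between N6 and N8 as the methylene carbon of the ring, and C3 bears the hydroxyl group beside its double bond to N6.

Counted from the minimum at the reactant end of the path: electronic energies, gas phase, geometries from B3LYP-D3(BJ)/def2-SVP throughout. 33.7 kcal/mol at M06-2X/def2-TZVP, 33.3 kcal/mol at ωB97M-V/def2-TZVP: this step's barrier moves by -0.4 kcal/mol between the two. Over 33 steps of the class, computed alike, that change has a median of -1.9 kcal/mol; its middle eight tenths run from -2.3 kcal/mol to -1.4 kcal/mol: this step lies over the upper end of that span. A next step of this class computed alike: its barrier at M06-2X/def2-TZVP plus the class's median, give or take 0.5 kcal/mol, is what to expect at ωB97M-V/def2-TZVP: it held in eight of ten or more of these steps. For this step the sum did not come within the allowance: 31.8 kcal/mol, 1.5 kcal/mol from its barrier at ωB97M-V/def2-TZVP; taken as it is, the barrier at M06-2X/def2-TZVP misses that at ωB97M-V/def2-TZVP by 0.4 kcal/mol; this step is one of the 33 steps counted.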